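The forecaster pictured the saturated bridge of the bicycle at once. I write the step down: `C[C:1]1=[CH:10][C@@H:7]2[CH2:8][CH2:11][C@H:9]1[C:3](C)=[C:6]2C#N>>C[c:1]1[cH:9][c:3](C)[c:6](C#N)[cH:7][cH:10]1.[CH2:11]=[CH2:8]`. I read the drawing with care. C7-C8 and C9-C11 break. C8 and C11 leave as ethylene. Six carbons stay in the ring: C1, C10, C7, C6, C3 and C9. The cyano group stands on C6, and C6 is bonded to C7. The methyl groups stand on C1 and C3. I name the step before going on.

The step drawn here, read from left to right, is a retro-Diels-Alder loss of an alkene from a bicyclooctadiene to an arene.

I follow the forecaster's reasoning now, one step at a time. The forecaster reasoned that both bonds would cleave in one concerted motion. It reasoned that a strongly exothermic release of the benzene ring should give a transition state close to the reactant. The two bonds should be stretched only moderately at that point, and the position along the path should be early. The forecaster argued that a cyano group so placed would make the cleavage mildly asynchronous. C7-C8 should end up a little longer than C9-C11. The forecaster thought that the methyl groups would add a push toward the cyano end and lower the barrier slightly. It reasoned that ethylene would offer no conjugative help, and it judged that the new ring would only temper the barrier.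

Now the calculation. I start with C7-C8. The optimised structures have C7-C8 measuring 1.57 Å at the reactant end of the path and C7-C8 measuring 2.11 Å at the transition state. The forecast of 2.25 Å for C7-C8 is 0.14 Å longer than the calculated value and counts as a hit.

I move to the other breaking bond. Here I find C9-C11 measuring 1.57 Å at the reactant end of the path and C9-C11 measuring 2.13 Å at the transition state. The forecast of 2.15 Å for C9-C11 is 0.02 Å longer than the calculated value and counts as a hit.

Is this structure a genuine saddle point? I check its vibrations, and it carries a single imaginary frequency of 536i cm-1. What does that mode do to the two bonds? C7-C8 makes up 52% of the stretching of the two breaking bonds in the imaginary mode, and C9-C11 makes up 48% of the stretching of the two breaking bonds in the imaginary mode.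

I am ready for the energy now. Unless the sentence names something else, read every energy as electronic energy with zero-point energy at ωB97M-V/def2-TZVP on geometries from B3LYP-D3(BJ)/def2-SVP in the gas phase and every barrier as measured from the minimum at the reactant end of the path. How high is the climb? The calculation puts it at a barrier of 34.7 kcal/mol at ωB97M-V/def2-TZVP//B3LYP-D3(BJ)/def2-SVP in the gas phase, in electronic energy with zero-point energy, above the minimum at the reactant end of the path. The blind forecast of 33.0 kcal/mol for the barrier in electronic energy with zero-point energy above the minimum at the reactant end of the path at ωB97M-V/def2-TZVP//B3LYP-D3(BJ)/def2-SVP in the gas phase lies 1.7 kcal/mol under the calculated value and counts as a hit.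

Then I want the balance of the whole step. I write down a reaction energy of -1.2 kcal/mol at ωB97M-V/def2-TZVP//B3LYP-D3(BJ)/def2-SVP in the gas phase, in electronic energy with zero-point energy, between the minima at the two ends of the path. At this level and between these minima, the products lie higher than the forecast of a strongly exothermic step would put them.

Next I look at the electrons. The bond orders are of Wiberg's kind, in the IAO basis and the charges are IAO charges, at B3LYP-D3(BJ)/def2-SVP. The two breaking bonds come first on my page, with a bond order of 0.47 for C7-C8 at the transition state and a bond order of 0.45 for C9-C11. Between the two departing carbons I read a bond order of 1.44 for C11-C8. The two ring bonds drawn double in the reactant carry a bond order of 1.62 for C10-C1 and a bond order of 1.51 for C3-C6. The other ring bonds show a bond order of 1.22 for C7-C10, a bond order of 1.16 for C7-C6 and a bond order of 1.19 for C1-C9. The last ring bond has a bond order of 1.21 for C9-C3.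

I also check the departing carbons for charge. The calculation has C8 with a charge of -0.23 e at the reactant end of the path and C8 with a charge of -0.28 e at the transition state. Its partner shows C11 with a charge of -0.23 e at the reactant end of the path and C11 with a charge of -0.27 e at the transition state.

How far have the breaking bonds come? C7-C8 has covered 51% of the way to its product bond order, and C9-C11 has covered 53% of the way to its product bond order. The two breaking bonds have made 52% of their change in bond order on average. Do the two keep pace? C9-C11 and C7-C8 are about equally far along at the transition state. I note a synchronicity of 0.99 at the transition state. Along the path C9-C11 and C7-C8 change together. Along the path the bonds change in one stage.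

One question remains, the place of the saddle point on the path. The blind forecast that the transition state would be early does not hold: the saddle point is central.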